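Notes for later, starting from the drawing: `O=C(c1ccc(-[c:3]2[n:9][s:4][c:1](=O)[o:7]2)s1)C(F)(F)F>>O=C(c1ccc([C:3]#[N+:9][S-:4])s1)C(F)(F)F.O=[C:1]=[O:7]`. On the left, C3 carries a thiophene ring through a single bond, and that ring is the one carbon substituent on the reacting atoms. C1 carries a carbonyl oxygen outside the heterocycle. N9 and S4 carry no substituent at all: each is bonded to its two ring neighbours and nothing else, and the same goes for O7. None of these atoms bears a hydrogen. One step out from C3 sits the thiophene carbon next to the thiophene sulfur. The other carbon next to that sulfur bears a trifluoroacetyl group, a ketone carbonyl with a trifluoromethyl group on it. The drawn heterocycle is a five-membered ring. Walking round it gives C3, N9, S4, C1, O7 and back to C3.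

As drawn, from left to right, this step is a loss of carbon dioxide from a 1,3,4-oxathiazol-2-one to a nitrile sulfide.

What has to change between the two sides? Two ring bonds go: C3-O7 breaks and S4-C1 breaks. Those two cuts split the ring into two pieces, and no new bond forms between atoms that were unbonded. The remaining changes are changes of order. C1-O7 rises to a double bond, so C1 ends up with a double bond to each of its two oxygens, and the carbonyl oxygen it carried all along becomes the second oxygen of `O=C=O`. C3-N9 is part of the heterocycle on the left and is drawn as a triple bond on the right, in `O=C(c1ccc([C:3]#[N+:9][S-:4])s1)C(F)(F)F`. The other piece keeps the chain of C3, N9 and S4, with the nitrogen still bonded to the sulfur. The drawing puts a formal positive charge on N9 and a formal negative charge on S4, at the end of that chain, while the reactant is drawn with no formal charges. The thiophene ring and the trifluoroacetyl group are drawn the same on both sides, and the thiophene ring stays on C3. So one molecule on the left gives two on the right.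

A path runs from the saddle point down to the reactant at one end and to the two products at the other. How far have C3-O7 and S4-C1 got at that saddle point?

At B3LYP-D3(BJ)/def2-SVP in the gas phase: electronic energies, counted from the minimum at the reactant end of the path; a bond's progress is the share made of its change in Wiberg bond order between the path's two ends. This step's barrier is 34.9 kcal/mol and its reaction energy +7.4 kcal/mol. The saddle point has C3-O7 at 2.01 Å (bond order 0.29) and S4-C1 at 2.24 Å (bond order 0.49). There the two breaking bonds have come 62% of their way on the mean; in its class, 210 steps computed alike, the median is 62% and eight of ten lie between 61% and 63%: this step lies at that median. Cut in two at their median reaction energy, +8.4 kcal/mol, these steps stand so: the less uphill half has its saddle points at a median of 62%, the other half at 62%: within a point of each other: in this class the two halves do not part; this step is of the less uphill half. Beside two other classes computed alike, from the most downhill on, each with its median reaction energy and the median of how far the bonds have come at its saddle points: 259 steps of the kind a 1,3-dipolar cycloaddition of an azomethine ylide to an alkene: -43.0 kcal/mol, 27%; 2,132 steps of the kind a Claisen-type [3,3]-sigmatropic rearrangement of an allyl vinyl or allyl aryl ether, sulfide or amine: -16.3 kcal/mol, 44%; this step's own class, 210 steps: +8.4 kcal/mol, 62%. Of every 100 steps of this step's class 100 have the bond in C3-O7's place further along at the saddle point, 0 the one in S4-C1's place, and in 0 the two are level or no call can be made; in this step C3-O7 is the further along. In this step's class the bonds have come within one point of the class's median in eight of ten or more of the steps: so much to allow for on a next step of the class. On the same geometries the more reliable ωB97M-V/def2-TZVP gives this step a barrier of 44.0 kcal/mol and a reaction energy of +18.5 kcal/mol. At ωB97M-V/def2-TZVP the median reaction energy for this step's class would be about +17 kcal/mol in place of +8.4 kcal/mol. At ωB97M-V/def2-TZVP the median reaction energy for the 1,3-dipolar cycloaddition of an azomethine ylide to an alkene would be about -52 kcal/mol in place of -43.0 kcal/mol.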